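Bonds to be made and broken come straight from the labels in `C[C:3]1=[C:1](c2ccccc2F)[O:4][C:7](=[O:5])[C:8]1=[O:9]>>C[C:3]([C:1](c1ccccc1F)=[O:4])=[C:8]=[O:9].[C-:7]#[O+:5]`. As drawn, from left to right, this step is a loss of carbon monoxide from a furan-2,3-dione to an alpha-oxoketene. The reactant `C[C:3]1=[C:1](c2ccccc2F)[O:4][C:7](=[O:5])[C:8]1=[O:9]` is a five-membered ring of C3, C1, O4, C7 and C8. C3 and C1 are joined by the one carbon-carbon double bond of the ring. C3 carries a methyl group, and C1 carries a fluorophenyl group, with the fluorine on the aryl carbon next to the one bonded to C1. O4 is the ring oxygen, bonded to C1 and C7. C7 is a carbonyl carbon with O5 as its oxygen, and it stands between O4 and C8. C8 is the second carbonyl carbon: it bears O9 and is bonded to C3 and C7.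

Two bonds break: O4-C7 and C7-C8. Both are bonds to C7, and O5 stays on C7. No bond forms between atoms that start apart. The rest of the change lies in bonds that stay: C7-O5 rises to a triple bond, O4-C1 rises to a double bond, C3-C1 drops to a single bond and C8-C3 rises to a double bond. C8-O9 is drawn double on both sides.

The ring is open on the product side, and there are two fragments. In `C[C:3](=[C:8]=[O:9])[C:1](=[O:4])c1ccccc1F` what is new is the ketene unit, C3 double-bonded to C8 with O9 on C8, and the ketone at C1, with O4 as its carbonyl oxygen. `[C-:7]#[O+:5]` is carbon monoxide, made of C7 and O5, drawn with a formal negative charge on C7 and a formal positive charge on O5.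

Counted from the reactant at its lowest located minimum: electronic energies, gas phase, geometries from B3LYP-D3(BJ)/def2-SVP throughout. From B3LYP/def2-SVP to B3LYP-D3(BJ)/def2-SVP this step's barrier goes from 34.8 kcal/mol to 34.0 kcal/mol: by -0.8 kcal/mol. Of its class 219 steps are computed alike: for them that move has a median of -0.5 kcal/mol, and eight of ten lie between -1.0 kcal/mol and -0.2 kcal/mol: this step lies inside that span. Between B3LYP/def2-SVP and B3LYP-D3(BJ)/def2-SVP the class's median move is small, -0.5 kcal/mol: on a next step of this class computed alike it is the allowance that counts: 0.5 kcal/mol around the barrier at B3LYP/def2-SVP with the median added, as in eight of ten or more of these steps. On this step itself 34.8 kcal/mol with the median added gives 34.3 kcal/mol, 0.3 kcal/mol from the 34.0 kcal/mol at B3LYP-D3(BJ)/def2-SVP: within that allowance.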